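At the reactant end of this path stand two partners, and the reaction as drawn is `C/[C:6](N)=[NH+:3]/[C-:1](C)O.[CH4:7]>>C[CH:6](N)[NH:3][C:1](C)(O)[CH3:7]`. In the charged partner, N3 carries one hydrogen and a formal positive charge, and it stands between two carbons. On one hand it is doubly bonded to C6, which also bears a methyl group and an amino group. On the other it is singly bonded to C1, which bears a methyl group, a hydroxyl group and a formal negative charge. The second partner is methane, with C7 as its carbon and H7 as the hydrogen that moves.

Now read the product against these structures. C1 carries two methyl groups and a hydroxyl group, one of the methyl groups being the one built on C7. C6 carries a methyl group, an amino group, N3 and the former H7. N3 is singly bonded to both carbons, and the drawn product has no formal charges. Methane is thus divided across the two carbons that flank N3: its carbon goes to C1, and H7 goes to C6. Two bonds form in this step, C1-C7 and C6-H7. One bond breaks, C7-H7.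

Three questions stand open. Where along the path does the transition state lie? How high is the climb to it? And do the bonds change together, or one after the other?

For the energies that come, the level is B3LYP-D3(BJ)/def2-SVP in the gas phase and the energies are given in electronic energy, unless something else is named; a barrier is counted from the complex of the two partners. For the bonds, bond orders are Wiberg bond orders in the IAO basis and charges are IAO charges.

Take the transition state. In the calculation, the transition state lies at 34% of the stretch of the path in which the bonds change, and judged by how far the bond changes have come, the transition state is central. The climb to that saddle point comes out as a 28.8 kcal/mol barrier in electronic energy above the complex of the two partners at B3LYP-D3(BJ)/def2-SVP in the gas phase. Beside it stands a 27.0 kcal/mol barrier in electronic energy above the complex of the two partners at ωB97M-V/def2-TZVP//B3LYP-D3(BJ)/def2-SVP in the gas phase.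

Next comes the matter of sequence, and the whole path is the thing to consider. The path has a single stage. The transfer of H7 from C7 to C6 involves one bond that is lost and one that is new, and these two are the pair to compare. Along the path C6-H7 and C7-H7 change together. The other new bond is C1-C7, which joins the carbon of methane to the charged partner. C6-H7 is further along than C1-C7 at the transition state.

Where does H7 stand between its two carbons once the saddle point lies behind, and what separates C7 from C1? For these atoms, at 50% of the stretch of the path in which the bonds change the electronic energy at B3LYP-D3(BJ)/def2-SVP in the gas phase is 20.8 kcal/mol above the complex of the two partners, with C1-C7 at 2.46 Å (bond order 0.52), C6-H7 at 1.13 Å (0.80), C7-H7 at 1.82 Å (0.13).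

The place to look next is the closing part of the stretch, with the eye on the same three bonds and on C1-C7 in particular. For that part of the path, at 99% of that stretch the energy is -14.4 kcal/mol, with C1-C7 at 1.89 Å (bond order 0.86), C6-H7 at 1.09 Å (0.90), C7-H7 at 2.16 Å (0.01). The point at 99% of that stretch is not the path's end: its energy stands 30.7 kcal/mol above the minimum at the product end of the path. The calculation gives a -45.1 kcal/mol reaction energy in electronic energy between the minima at the two ends of the path at B3LYP-D3(BJ)/def2-SVP in the gas phase. On the same geometries the more reliable ωB97M-V/def2-TZVP gives this step a reaction energy of -57.2 kcal/mol.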